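Study notes, one step, reactants on the left: `[C:9](/C)(=[NH+:2]/c1c2c(cnn1)n(cc2Br)[C@H]1O[C@H](CO)[C@H]([C@H]1O)O)c1ccc(F)cc1.[c:6]1(C)[nH:7]cc[cH:5]1.O=P(Oc1ccccc1)([O-])Oc1ccccc1>>[C:6]1(C)=[NH+:7]C=C[C@@H:5]1[C@:9](C)([NH:2]c1nncc2c1c(Br)cn2[C@@H]1[C@H](O)[C@H](O)[C@H](O1)CO)c1ccc(F)cc1.c1ccc(cc1)OP([O-])(=O)Oc1ccccc1`.

The forecaster thought on sight that C9 of the substrate should be a strong electrophile, and that the pyrrole should be a very good carbon nucleophile. In kind, the step is an addition of an indole or pyrrole to an iminium ion, with a phosphate beside both.

In the substrate C9 carries a methyl group and a para-fluorophenyl ring and is double-bonded to the charged N2. N2 carries the fused ring system with the bromine on it. In the pyrrole the methyl group stands on C6, and C6 is bonded to C5 and to N7. C9-C5 forms. C9-N2 becomes a single bond, C5-C6 drops to a single bond, and C6-N7 rises to a double bond. In the product C5 keeps its hydrogen and N7 bears the positive charge. The diphenyl phosphate appears unchanged on both sides.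

The forecaster reasoned that the electron-poor ring on N2 should sharpen C9 further. The forecaster expected several costs on the other side. C9 would become a quaternary centre. C5 would be a less favoured site of attack than the free alpha position. The pyrrole ring would lose its aromatic character. The forecaster argued that the phosphate should bind the iminium proton tightly and temper the electrophile. It reasoned that charge moving off N2 and away from the anion should cost electrostatic energy. The forecaster concluded that these gains and costs should balance at one figure for the barrier. The forecaster expected a fairly late transition state, and it reasoned that the strong electrophile should pull the other way. Those two pulls should fix the length of the forming C9-C5 bond, the forecaster concluded.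

Now the calculation. The measure is gas-phase electronic energy, from the minimum at the start of the path, unless noted; at the reactant end the molecules form a single complex. Both geometries and energies were obtained with the neural network potential OrbMol v2.

The step has a barrier of 21.7 kcal/mol. The blind guess of 14.0 kcal/mol for the barrier was 7.7 kcal/mol too low. For the step as a whole there is a reaction energy of 14.4 kcal/mol from one end of the path to the other, the products lying together as an ion pair. The path was followed from a single starting conformer.

Next, the bonds. The bond orders are Wiberg values, taken from GFN2-xTB. The transition state carries a bond order of 0.48 for C9-C5 in the transition state and a bond order of 1.24 for C9-N2. Inside the ring the same structure has a bond order of 1.20 for C5-C6 and a bond order of 1.43 for C6-N7.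

Last, the length of the new bond. The computation shows C9-C5 measuring 1.58 Å in the path's last minimum. The transition state has C9-C5 measuring 1.95 Å in the transition state, and the forecast of 2.10 Å for C9-C5 proved 0.15 Å too long. The potential aims to copy ωB97M-V/def2-TZVPD. The energy of the saddle point was raised by four tenths of a kcal/mol, to agree with DFT on steps of this kind.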